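Two bonds are at stake in `N1(CCCCC1)CC#CCSc1n[c:9](nc2c1n(c(n2)SCC#CCN1CCCCC1)C)[Cl:7].c1cc[n-:2]c1>>n1c2n[c:9](nc(c2n(c1SCC#CCN1CCCCC1)C)SCC#CCN1CCCCC1)-[n:2]1cccc1.[Cl-:7]`: C9-N2 forms and C9-Cl7 breaks. As drawn, the step is an attack by an anionic nucleophile at a halogen-bearing aromatic carbon.

What can be read from the drawing alone? C9 carries the chlorine and has two ring nitrogens as neighbours. Two sulfur atoms stand on other carbons of the fused core, and each sulfur carries a chain with a carbon-carbon triple bond and a saturated amine ring at its far terminus. Neither chain is bonded to C9. The pyrrolide brings a formal negative charge, and N2 is the atom that bears it. The products are the substituted core and chloride, with the pyrrole ring bonded to C9 through N2.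

The drawing leaves several things open. How close is N2 to C9 in the transition structure? Has C9-Cl7 stretched there at all? What are those lengths to be compared with? The reactant side has C9-Cl7 measuring 1.75 Å at the reactant end of the path, and the product side has C9-N2 at 1.41 Å in the path's last minimum. The saddle point itself shows lengths of 2.12 Å for C9-N2 and 1.77 Å for C9-Cl7 at the saddle.

Lengths alone do not say how much bonding is present. For that question, Wiberg bond orders and charges stem from GFN2-xTB. The transition state has a bond order of 0.33 for C9-N2 in the transition structure, beside a bond order of 0.93 for C9-Cl7.

Which partner gives electrons? Here the pyrrolide has given up charge at the saddle point, and the substrate has taken up charge at the saddle point.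

Two questions remain, and neither can be answered from the structures: how high is the barrier, and where does the step end? For the energies, the measure is gas-phase free energy (298 K, 1 atm, low modes after Grimme), from the complex of the two partners, if nothing else is said. The geometries and energies rest on OrbMol v2, which is a neural network potential. The calculation gives a barrier of 12.4 kcal/mol. For the step as a whole, the computed figure is a -34.7 kcal/mol reaction energy from the first minimum to the last, the products staying together as one complex. The path was traced from a single starting conformer. The potential was trained to match ωB97M-V with def2-TZVPD. To match DFT on steps of this kind, the energy of the saddle point was lowered by three tenths of a kcal/mol.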